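I start with the drawings. The isopropoxy member is `CC(C)O[c:8]1[n:9][n:6][cH:3][n:4][n:2]1.CO[C:1]#[CH:5]>>CO[C:1]1=[CH:5][C@@:8]2(OC(C)C)[N:9]=[N:6][C@@H:3]1[N:4]=[N:2]2`. The bromo member is `Br[c:8]1[n:9][n:6][cH:3][n:4][n:2]1.CO[C:1]#[CH:5]>>CO[C:1]1=[CH:5][C@:8]2(Br)[N:9]=[N:6][C@H:3]1[N:4]=[N:2]2`. In both, the ring reacts with the alkyne `[CH:5]#[C:1]OC`. I name the ring atoms next. C8 carries the varied group, and C3, across the ring, carries hydrogen. On the alkyne, C5 bears hydrogen and C1 bears the methoxy group. I read two new bonds off the product: C8-C5 and C3-C1. So the varied group sits directly on a reacting atom, C8, which gains a bond. One member has the oxygen of the isopropoxy group there, the other has bromine. Nothing else differs.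

I hold three questions open. How high is the barrier in each member? How do the two new bonds compare at the transition state? Where does each reaction end?

I take the energies now. What follows is electronic energy at ωB97M-V/def2-TZVP on geometries from B3LYP-D3(BJ)/def2-SVP in the gas phase, with each barrier counted from the separated molecules, wherever nothing else is named. Now the swap at C8: going from the bromo member to the isopropoxy member raises the barrier in electronic energy above the separated molecules at ωB97M-V/def2-TZVP//B3LYP-D3(BJ)/def2-SVP in the gas phase by 2.2 kcal/mol, from 15.9 kcal/mol to 18.1 kcal/mol.

Next I look inside each transition state. Bond orders are Wiberg bond orders in the IAO basis, at B3LYP-D3(BJ)/def2-SVP. I place the saddle points on the path: the transition state is early in both members.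

The varied group sits on C8. I ask about C8-C5 now. How far has it come in each member? Then I turn to C3-C1, the new bond at the opposite ring carbon. How far has that one come? The two members are about the same in the mean share of their change in bond order that the two forming bonds have made, the share of its change in bond order that C8-C5 has made and the share of its change in bond order that C3-C1 has made, all at the transition state. I stay with the bromo member for a moment and set its two bonds side by side: C3-C1 and C8-C5 are about equally far along at the transition state of the bromo member.

How evenly do the two bonds change across the pair? The synchronicity at the transition state of the isopropoxy member, 0.91, is smaller than that at the transition state of the bromo member, 0.97.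

The product side remains. In each product, C8 and C3 are bridgeheads joined by three bridges of two atoms each. N2-N4, N9-N6 and C5-C1 are drawn there as double bonds. Where does each reaction end? The reaction energy in electronic energy between the separate, relaxed molecules of the two sides at ωB97M-V/def2-TZVP//B3LYP-D3(BJ)/def2-SVP in the gas phase for the bromo member, -49.8 kcal/mol, is lower than that for the isopropoxy member, -44.6 kcal/mol.

I close with the barriers once more: the barrier in electronic energy above the separated molecules at B3LYP-D3(BJ)/def2-SVP in the gas phase for the isopropoxy member, 14.6 kcal/mol, is higher than that for the bromo member, 12.3 kcal/mol.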